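What happens to the barrier of this step when the level of theory changes?

Let's start from the drawing: `Fc1cccc([N:7]=[N+:5]=[N-:3])c1.CC(=O)N[C:4](C)=[CH2:2]>>CC(=O)N[C@:4]1(C)[N:7](c2cccc(F)c2)[N:5]=[N:3][CH2:2]1`. On the azide, N7 carries an aromatic ring with fluorine at the meta position, N5 holds the positive formal charge, and the terminal nitrogen N3 holds the negative one. On the alkene, C4 bears a methyl group and the nitrogen of an acetamide group, while C2 is a bare methylene end. Two bonds must form, N7-C4 and N3-C2. C4-C2 drops to a single bond, and N7-N5 drops to a single bond as well. The product holds a ring of five atoms, N7, N5, N3, C2 and C4, with the aromatic ring on N7 and both the methyl group and the amide nitrogen on C4.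

As drawn, from left to right, this step is a 1,3-dipolar cycloaddition of an azide to an alkene.

The saddle point and the minima on both sides of it were optimised at B3LYP-D3(BJ)/def2-SVP, and every other level here is a single point on those geometries. At the saddle point, the reacting atoms form a ring of five atoms. Three questions are open. What does leaving the geometry's own level do to the barrier? How high is the barrier at each level? And what is the reaction energy at each level?

What follows is electronic energy at B3LYP-D3(BJ)/def2-SVP in the gas phase, with each barrier counted from the complex of the two partners, wherever nothing else is named.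

Take the shifts one at a time, beginning with the basis set alone: in electronic energy in the gas phase, the change from B3LYP-D3(BJ)/def2-SVP to B3LYP-D3(BJ)/def2-TZVP//B3LYP-D3(BJ)/def2-SVP raises the barrier, counted from the complex of the two partners, by 2.3 kcal/mol. Now take another functional on that same basis set: in electronic energy in the gas phase, the change from B3LYP-D3(BJ)/def2-SVP to M06-2X/def2-TZVP//B3LYP-D3(BJ)/def2-SVP raises the barrier, counted from the complex of the two partners, by 7.9 kcal/mol. Back on the first basis set, a third functional comes in: in electronic energy in the gas phase, the change from B3LYP-D3(BJ)/def2-SVP to ωB97X-D/def2-SVP//B3LYP-D3(BJ)/def2-SVP raises the barrier, counted from the complex of the two partners, by 4.1 kcal/mol.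

Now for the barriers themselves, starting from the geometry's own level: the barrier in electronic energy above the complex of the two partners in the gas phase, always with the saddle point and the minima on both sides as optimised at B3LYP-D3(BJ)/def2-SVP, comes to 20.4 kcal/mol at B3LYP-D3(BJ)/def2-SVP, 22.7 kcal/mol at B3LYP-D3(BJ)/def2-TZVP, 28.3 kcal/mol at M06-2X/def2-TZVP, 19.4 kcal/mol at PBE0-D3(BJ)/def2-SVP and 24.5 kcal/mol at ωB97X-D/def2-SVP.

What about the two ends of the path? The step carries a reaction energy that comes to -14.7 kcal/mol in electronic energy between the minima at the two ends of the path at B3LYP-D3(BJ)/def2-SVP in the gas phase. Beside it stands a reaction energy that comes to -10.1 kcal/mol in electronic energy between the minima at the two ends of the path at B3LYP-D3(BJ)/def2-TZVP//B3LYP-D3(BJ)/def2-SVP in the gas phase. Then comes a reaction energy that comes to -17.0 kcal/mol in electronic energy between the minima at the two ends of the path at M06-2X/def2-TZVP//B3LYP-D3(BJ)/def2-SVP in the gas phase. Next stands a reaction energy that comes to -23.2 kcal/mol in electronic energy between the minima at the two ends of the path at PBE0-D3(BJ)/def2-SVP//B3LYP-D3(BJ)/def2-SVP in the gas phase. Last comes a reaction energy that comes to -22.6 kcal/mol in electronic energy between the minima at the two ends of the path at ωB97X-D/def2-SVP//B3LYP-D3(BJ)/def2-SVP in the gas phase.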